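`[N-:5]=[N+:9]=[O:1].C/[CH:7]=[CH:8]/CC#N>>C[C@H:7]1[N:5]=[N:9][O:1][C@@H:8]1CC#N`

`[N-:5]=[N+:9]=[O:1].C/[CH:7]=[CH:8]/C1OCCO1>>C[C@@H:7]1[N:5]=[N:9][O:1][C@H:8]1C1OCCO1`

The two reactions drawn here belong to one class: read from left to right, each is a 1,3-dipolar cycloaddition of nitrous oxide to an alkene.

One group is changed between the two drawings: the substituent on C8 is a cyanomethyl group in the cyanomethyl member and a 1,3-dioxolan-2-yl group in the 1,3-dioxolan-2-yl member. The cyanomethyl group is a methylene carbon carrying a cyano group; the 1,3-dioxolan-2-yl group is a five-membered ring of three carbons and two oxygens, attached through the carbon that lies between the two oxygens. This group stands directly on a reacting atom, C8, which gains a bond. Both reactions share the other partner, nitrous oxide, a chain of three atoms with N5 at one end carrying a negative formal charge, N9 in the centre carrying a positive one, and O1 at the other end. Each alkene has a trans double bond between C7, which bears a methyl group, and C8. Two bonds form, O1-C8 and N5-C7. C8-C7 drops to a single bond, and O1-N9 drops to a single bond. Each product is a five-membered ring of O1, N9, N5, C7 and C8, with a double bond between N5 and N9, the methyl group on C7 and the changed group on C8.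

Both media use one set of geometries, optimised in the gas phase; electronic energy and the level B3LYP-D3(BJ)/def2-SVP apply to every barrier here; a barrier means, for both members, the height above the separated molecules; no lower barrier is named where the two lie within 1.0 kcal/mol.

The barriers in the gas phase are 24.8 kcal/mol for the cyanomethyl member and 23.4 kcal/mol for the 1,3-dioxolan-2-yl member, a gap of 1.4 kcal/mol with the 1,3-dioxolan-2-yl member as the lower.

The cyanomethyl member's barrier stands at 24.8 kcal/mol and the 1,3-dioxolan-2-yl member's at 23.6 kcal/mol in a conductor-like polarizable continuum model of toluene, a gap of 1.2 kcal/mol with the 1,3-dioxolan-2-yl member as the lower.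

The cyanomethyl member's barrier moves by 0.0 kcal/mol from the gas phase to the conductor-like model of toluene, the 1,3-dioxolan-2-yl member's by +0.2 kcal/mol; the gap between the two, counted as the 1,3-dioxolan-2-yl member's barrier less the cyanomethyl member's, changes from -1.4 kcal/mol to -1.2 kcal/mol, by 0.2 kcal/mol.

Over 214 counted pairs, made of 201 reactions of this class, a gap moves by 0.2 kcal/mol in the median where a barrier moves by 0.2 kcal/mol (sizes alone), and by 0.5 kcal/mol or less in eight pairs of ten; 120 of the pairs have a gap that is called in the gas phase: in the conductor-like model of toluene the order is kept in 114 of these, turned round in none and too close to call in 6; this pair is among those counted.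

If a further pair of this class is in question, carry the gap over from the gas phase to the conductor-like model of toluene unchanged and allow 0.5 kcal/mol, which covers eight cases of ten; a barrier by itself moves by 0.2 kcal/mol in the median, no further than a gap (0.2 kcal/mol); these numbers leave aside how near the continuum model comes to the truth.

For this pair the gap's move is 0.2 kcal/mol: within the 0.5 kcal/mol that covers eight cases of ten; and the order stands: the lower barrier is the 1,3-dioxolan-2-yl member's in the gas phase and in the conductor-like model of toluene.

How often such an estimate holds was counted on some computed cases of the class; for further cases it may hold less often.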